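How does this silyl group get from carbon to oxygen, which bonds change on the way, and how high is the barrier?

Let us read the drawing patiently, beginning with the groups on the reacting atoms: `C[SiH:2](C)[CH2:3][C:1](c1cccc([N+](=O)[O-])c1)=[O:8]>>C[SiH:2](C)[O:8][C:1](c1cccc([N+](=O)[O-])c1)=[CH2:3]`. As drawn, from left to right, this step is a 1,3-shift of a silyl group from carbon to oxygen.

In the reactant, Si2 carries two methyl groups and one hydrogen, and its fourth bond goes to C3. C3 is a methylene carbon: it bears two hydrogens and links Si2 to C1. C1 is the carbonyl carbon, with a double bond to O8, and its third neighbour is a benzene ring. That ring carries a nitro group in the meta position relative to C1. As drawn, the nitrogen of this group has a formal positive charge and one of its two oxygens a formal negative charge, and the molecule as a whole is neutral. O8 is bonded to C1 alone. The four reacting atoms therefore form a chain, Si2, C3, C1 and O8, with silicon at one end and oxygen at the other. The benzene ring and the nitro group take part in none of the bond changes, and reactant and product hold the same atoms.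

Four bonds change along that chain. Si2-O8 forms, and Si2-C3 breaks. C3-C1 rises to a double bond, and C1-O8 drops to a single bond. In `[CH2:3]=[C:1]([O:8][SiH:2](C)C)c1cccc([N+](=O)[O-])c1`, O8 links Si2 to C1, C3 is a terminal methylene carbon with its two hydrogens, and Si2 has oxygen as its fourth neighbour beside its two methyl groups and its hydrogen.

Counted from the reactant at its lowest located minimum; in this class one molecule passes through the saddle point; all at B3LYP-D3(BJ)/def2-SVP in the gas phase, the geometries and harmonic frequencies too. Added here is the change in zero-point energy, the energy that a molecule's vibrations keep even at absolute zero. A correction of -1.2 kcal/mol leads from 34.9 kcal/mol in electronic energy to 33.7 kcal/mol with zero-point energy. 135 reactions counted for the class: a median correction of -1.0 kcal/mol, four in five between -1.2 kcal/mol and -0.8 kcal/mol. A margin of 0.2 kcal/mol around the electronic barrier less 1.0 kcal/mol took in at least four in five of these reactions: keep it for a further reaction. Here: 34.9 kcal/mol less 1.0 kcal/mol leaves 33.9 kcal/mol, against 33.7 kcal/mol computed: 0.2 kcal/mol apart, inside the margin.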